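The question: what happens to the bonds in the step `C/[C:9](=[C:7](\N)[C:4](=O)O)[N:8](C)N>>C[N:8](N)[C:4](=O)O.C[C:9]#[C:7]N`, and how far, and which way, is its barrier corrected? In the reactant `C/[C:9](=[C:7](\N)[C:4](=O)O)[N:8](C)N`, C9 carries a methyl group and N8, and C7, at the other end of the double bond, carries an amino group and the carboxylic acid carbon C4. N8 bears a methyl group and an amino group of its own, and C4 bears a carbonyl oxygen and a hydroxyl group. In this step a carbon-nitrogen bond forms, a carbon-carbon bond breaks, a carbon-nitrogen bond breaks and a carbon-carbon double bond becomes a triple bond; the steps of its class, steps that start from one molecule, taken from a public data set and computed anew, all share this pattern of bonds between the same elements. The class takes in which changing bonds share an atom and leaves out all else in a structure; in size the members go up to 10 non-hydrogen atoms. The four reacting atoms are N8, C9, C7 and C4, and no formal charge stands on any atom of the drawing. N8 and C4 share no bond in the reactant; each stands on one end of the double bond, and the chain from one to the other runs through C9 and C7. N8-C4 forms and joins the two ends of that chain, and at the saddle point the reacting atoms form a ring of four atoms. C4-C7 breaks and N8-C9 breaks, which takes one substituent from each carbon of the double bond, and C7-C9 rises to a triple bond. One molecule becomes two. One product, `C[N:8](N)[C:4](=O)O`, is a carbamic acid, and N8 now bears the carboxyl carbon where it bore C9. The other, `C[C:9]#[C:7]N`, is an alkyne, and each carbon of its triple bond now bears one substituent, the amino group on C7 and the methyl group on C9. Both barriers count from the minimum at the reactant end of the path, at B3LYP-D3(BJ)/def2-SVP in the gas phase, with geometries and harmonic frequencies of that level; in this class one molecule passes through the saddle point. A barrier with zero-point energy is the electronic barrier plus the change in the energy that vibrations retain at absolute zero. This step's barrier goes from 68.1 kcal/mol in electronic energy to 65.5 kcal/mol with zero-point energy: by -2.6 kcal/mol. Over 50 counted steps of the class: a median correction of -2.8 kcal/mol, -3.8 kcal/mol to -2.2 kcal/mol for four in five; this step's correction lies inside that range. With only the electronic barrier of a further step in hand: take off 2.8 kcal/mol, keep 1.0 kcal/mol as margin; at least four of five counted steps lay inside. What the median correction gives here, 65.3 kcal/mol, misses the computed 65.5 kcal/mol by 0.2 kcal/mol: inside the margin.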